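Start with the groups on the reacting atoms, as drawn. The diene `[CH2:4]=[CH:9]/[CH:3]=[CH:2]/OC` carries a methoxy group on its end carbon C2, and its other end, C4, is a bare methylene. The dienophile `O=C1C=CC(=O)[C:7](Br)=[CH:8]1` carries bromine on C7, while C8 bears a hydrogen, and each of these two ring carbons sits next to a carbonyl carbon.

The whole step for the methoxy member: `CO/[CH:2]=[CH:3]/[CH:9]=[CH2:4].O=C1C=CC(=O)[CH:8]=[C:7]1Br>>CO[C@@H:2]1[CH:3]=[CH:9][CH2:4][C@H:8]2C(=O)C=CC(=O)[C@@:7]12Br`. Two bonds form, C4-C8 and C2-C7. In the drawing C9-C3 rises to a double bond, while C4-C9, C3-C2 and C8-C7 each drop to a single bond.

The other member has `[CH2:4]=[CH:9]/[CH:3]=[CH:2]/C` as its diene, with a methyl group on C2 and the same dienophile. The change sits right on a reacting atom, C2, which gains a bond.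

The forecaster judged the dienophile to be strongly electron-poor. It argued that the barrier would hang on how well the diene could push electron density toward it. It expected a strong donor in the methoxy group and only a weak one in the methyl group. The methoxy member should have the lower barrier, and the forecaster guessed a size for the gap.

What follows is electronic energy at ωB97M-V/def2-TZVP on geometries from B3LYP-D3(BJ)/def2-SVP in the gas phase wherever nothing else is named, with each barrier counted from the separated molecules. The members are compared by their exo transition states, and the endo ones are left out. The blind forecast that the methoxy member would have the lower barrier holds: the barrier in electronic energy above the separated molecules at ωB97M-V/def2-TZVP//B3LYP-D3(BJ)/def2-SVP in the gas phase for the methoxy member, 13.2 kcal/mol, is lower than that for the methyl member, 14.5 kcal/mol. As to the size of the gap, the blind forecast of 4.0 kcal/mol for the gap by which the methoxy member would lie below the other, both barriers taken in electronic energy above the separated molecules at ωB97M-V/def2-TZVP//B3LYP-D3(BJ)/def2-SVP in the gas phase, came out 2.7 kcal/mol too large. Across the pair, the barrier in electronic energy above the separated molecules at ωB97M-V/def2-TZVP//B3LYP-D3(BJ)/def2-SVP in the gas phase of the methoxy member lies 1.3 kcal/mol below that of the methyl member.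

Now the transition states. By bond order is meant the Wiberg bond order in the IAO basis, by charge the IAO charge, at B3LYP-D3(BJ)/def2-SVP. The group stands on C2, and the bond at that carbon is C2-C7, with C4-C8 as its partner. C4-C8 is further along than C2-C7 at the transition state of the methoxy member, and at the transition state of the methyl member, C4-C8 is further along than C2-C7. The two members are about the same in the share of its change in bond order that C4-C8 has made, the share of its change in bond order that C2-C7 has made, the charge on C4 and the charge on C8, all at the transition state. The transition state is early in both members.

Next, the carbon that carries the group. On C2 itself, the charge on C2 at the transition state of the methyl member, -0.06 e, is more negative than that at the transition state of the methoxy member, 0.12 e. Its bonding partner C7 comes to -0.14 e on C7 at the transition state of the methyl member, and the methoxy member shows -0.16 e on C7 at the transition state of the methoxy member.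

As for where the step ends, the reaction energy in electronic energy between the separate, relaxed molecules of the two sides at ωB97M-V/def2-TZVP//B3LYP-D3(BJ)/def2-SVP in the gas phase for the methoxy member, -39.5 kcal/mol, is higher than that for the methyl member, -43.2 kcal/mol. For the two barriers once more, the barrier in electronic energy above the separated molecules at B3LYP-D3(BJ)/def2-SVP in the gas phase for the methyl member, 6.7 kcal/mol, and that for the methoxy member, 5.8 kcal/mol, are about the same.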